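How high is the barrier for this step, `c1ccc([N-:8][N+:3]#[CH:9])cc1.C/[CH:1]=[CH:5]/C>>C[C@@H:1]1[CH:9]=[N:3][N:8](c2ccccc2)[C@H:5]1C`, and what does its transition state look like?

On seeing these structures the forecaster thought that the chain from C9 through N3 to N8 would add across the double bond C1-C5.

The step drawn here, read from left to right, is a 1,3-dipolar cycloaddition of a nitrile imine to an alkene.

Partner A is `[CH:9]#[N+:3][N-:8]c1ccccc1`, which bears N3, N8 and C9, and partner B is `C/[CH:1]=[CH:5]/C`, which bears C1 and C5.

Let us read the drawing slowly, you and I, with no numbers in view. In partner A, N8 carries the phenyl group and a formal negative charge, N3 carries a formal positive charge, and C9 is the terminal carbon with one hydrogen on it. N3 is joined to C9 by a triple bond and to N8 by a single bond. In partner B, C1 and C5 are joined by a double bond, and each of them bears one methyl group. Two new bonds must form, C9-C1 and N8-C5, and they close a five-membered ring made of C1, C5, N8, N3 and C9. The phenyl group and the two methyl groups stay outside that ring. On the right of the arrow, C9-N3 is drawn as a double bond, and C1-C5 drops to a single bond. Hold on to that drawing while we follow the reasoning.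

The forecaster reasoned that an alkene with one methyl on each carbon would not set the two new bonds apart. Any difference should come from the dipole, with its exposed carbon end and its nitrogen end carrying the phenyl group. It expected the carbon end to stand nearer its partner at the saddle point than the nitrogen end. The forecaster argued that two strong sigma bonds would be gained at the expense of two pi bonds. It expected a strongly exothermic step, and it concluded that the transition state should lie early with long forming bonds. For the barrier, the forecaster reasoned that tightening the complex into a cyclic transition state would cost rotational freedom. It expected that cost to add to the electronic barrier. It thought the two methyl groups would raise the barrier slightly.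

Now we can open the calculation and take your question piece by piece, with the distances coming up for inspection before anything else.

The optimised saddle point has C9-C1 measuring 2.28 Å at the transition state. The forecast of 2.22 Å for C9-C1 was 0.06 Å too short, which counts as a hit. Turning to the nitrogen end of the ring, the same structure shows N8-C5 measuring 2.52 Å. The forecast of 2.40 Å for N8-C5 was 0.12 Å too short, which counts as a hit. For scale, the product carries C9-C1 measuring 1.51 Å at the product end of the path and N8-C5 measuring 1.48 Å.

Distances alone leave something out, so we also need a measure of bonding. Bond orders are Wiberg bond orders in the IAO basis and charges are IAO charges, at B3LYP-D3(BJ)/def2-SVP. Read in those terms, the saddle point has C9-C1 with a bond order of 0.26 at the transition state and N8-C5 with a bond order of 0.17. The bonds present in the drawn partners stand beside them, with C9-N3 with a bond order of 2.12, C1-C5 with a bond order of 1.65 and N3-N8 with a bond order of 1.40. Set against the change each new bond makes over the path, C9-C1 stands at 26% of its change in bond order, and N8-C5 stands at 18% of its change in bond order. The two forming bonds have made 22% of their change in bond order on average. That brings us to the position of the saddle point along the path. The blind forecast that the transition state would be early holds: the saddle point is early.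

You may also like to follow the electrons between the two molecules. In the computed structures, partner B has given up 0.04 e of charge at the transition state, and partner A has taken up 0.04 e of charge at the transition state.

Now we can turn to the energies, which is where your question began. Here the level is M06-2X/def2-TZVP//B3LYP-D3(BJ)/def2-SVP in the gas phase, energies are told in free energy (low modes after Grimme, 1 M) and a barrier is measured from the complex of the two partners, save where something else is named. For the step as a whole, the calculation arrives at a reaction energy of -52.7 kcal/mol between the minima at the two ends of the path, in free energy (low modes after Grimme, 1 M) at M06-2X/def2-TZVP//B3LYP-D3(BJ)/def2-SVP in the gas phase.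

Last comes the height you asked about. With the saddle point and the minima on both sides kept as optimised at B3LYP-D3(BJ)/def2-SVP, the barrier in free energy (low modes after Grimme, 1 M) above the complex of the two partners in the gas phase comes to 11.9 kcal/mol at B3LYP-D3(BJ)/def2-SVP, 14.6 kcal/mol at M06-2X/6-311+G(d,p), 11.1 kcal/mol at PBE0-D3(BJ)/def2-SVP, 14.9 kcal/mol at ωB97X-D/6-311+G(d,p) and 15.9 kcal/mol at M06-2X/def2-TZVP. The blind forecast of 20.5 kcal/mol for the barrier in free energy (low modes after Grimme, 1 M) above the complex of the two partners at M06-2X/def2-TZVP//B3LYP-D3(BJ)/def2-SVP in the gas phase was 4.6 kcal/mol too high.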